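Read from left to right, the drawing is `C[C:1]#[C:6][CH2:2][O:7][S@:9](=O)c1cccc(Cl)c1>>C[C:1](=[C:6]=[CH2:2])[S:9](=O)(c1cccc(Cl)c1)=[O:7]`. As drawn, from left to right, this step is a [2,3] rearrangement of a propargyl sulfinate to an allenyl sulfone. The reactant carries a methyl group on C1, one end of the C1-C6 triple bond. The other alkyne carbon, C6, bears the methylene carbon C2, and C2 is tied through O7 to the sulfur S9. Besides O7, S9 holds an oxo oxygen and a phenyl ring with chlorine meta to the sulfur, and it is drawn with a defined configuration. The chain C1, C6, C2, O7, S9 has C1 and S9 at its two ends, with no bond between them in the reactant. In the step, C1-S9 forms and C2-O7 breaks. C6-C2 rises to a double bond, O7-S9 rises to a double bond, and C1-C6, a triple bond in the reactant, is a double bond in the product. C2 is now the terminal methylene of an allene, and S9 bears two oxo oxygens and C1, with no configuration drawn at sulfur. Geometries from B3LYP-D3(BJ)/def2-SVP; on them electronic energies in the gas phase, barriers from the reactant at its lowest located minimum. From B3LYP-D3(BJ)/def2-SVP to B3LYP-D3(BJ)/def2-TZVP this step's barrier goes from 33.7 kcal/mol to 27.5 kcal/mol: by -6.2 kcal/mol. For that change the class's median is -6.2 kcal/mol over 85 steps computed alike; eight of ten lie between -7.2 kcal/mol and -5.6 kcal/mol; this step lies inside that span. The B3LYP-D3(BJ)/def2-TZVP barrier of a next step computed alike is estimated from its B3LYP-D3(BJ)/def2-SVP barrier by adding the class's median, and 1.0 kcal/mol is the allowance: the sum lay that near in eight of ten or more of the steps counted. Taken as it is, this step's barrier at B3LYP-D3(BJ)/def2-SVP misses the one at B3LYP-D3(BJ)/def2-TZVP by 6.2 kcal/mol; counting the median in, the sum is 27.5 kcal/mol, the distance 0.0 kcal/mol: within the allowance. This step does not belong to the 85 steps counted.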